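The question is how far along its path the saddle point of the step `CC[C:8]1=[CH:3][CH2:5][N:2]=[N:7][CH2:9]1>>CC[C:8]([CH:3]=[CH2:5])=[CH2:9].[N:2]#[N:7]` lies, and where that stands among the steps of its class.

The bonds to break are C5-N2 and C9-N7, and no bond forms between atoms that are unbonded in the reactant. The other four bonds of the ring change order: C5-C3 rises to a double bond, C8-C9 rises to a double bond, N7-N2 rises to a triple bond, and C3-C8 drops to a single bond. Every one of the six ring bonds therefore takes part in the step.

The step drawn here, read from left to right, is a retro-Diels-Alder loss of dinitrogen from a 3,6-dihydropyridazine to a diene.

The reactant `CC[C:8]1=[CH:3][CH2:5][N:2]=[N:7][CH2:9]1` is a ring of six atoms. Read around from the carbon that bears the ethyl group, the ring runs C8, C3, C5, N2, N7, C9 and back to C8. It holds two double bonds, C3-C8 between two carbons and N7-N2 between the two nitrogens. C5 and C9 are the two methylene carbons of the ring, and each is bonded to one ring nitrogen: C5 to N2, and C9 to N7.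

The reacting atoms bear one substituent, the ethyl group on C8. C8 carries no hydrogen, C3 carries one, C5 and C9 carry two each, and N2 and N7 carry none. C8 is bonded directly to C9, the carbon of one breaking bond. C3 stands between C8 and C5, the carbon of the other breaking bond.

The products are the diene `CC[C:8]([CH:3]=[CH2:5])=[CH2:9]` and dinitrogen `[N:2]#[N:7]`. In the diene the four carbons form the open chain C5, C3, C8, C9. C5 and C9 are its two methylene ends, while C3, with its hydrogen, and C8, with the ethyl group, are its inner carbons. The ethyl group is drawn unchanged on both sides of the reaction. The two nitrogen atoms leave bonded to each other and to nothing else.

Counted from the minimum at the reactant end of the path, the energies are electronic, at B3LYP-D3(BJ)/def2-SVP in the gas phase; how far a bond has come is measured by the share made of its change in Wiberg bond order from end to end of the path. 10.4 kcal/mol up to the saddle point, -30.6 kcal/mol from end to end of the path. The saddle point has C5-N2 at 1.84 Å (bond order 0.58) and C9-N7 at 1.84 Å (bond order 0.59). There the two breaking bonds have come 39% of their way on the mean; in its class, 274 steps computed alike, the median is 38% and eight of ten lie between 35% and 41%: this step lies inside that span. Of these steps the half with a reaction energy of -31.5 kcal/mol or under has its saddle points at a median of 38%, the other half at 39%: within a point of each other: in this class the two halves do not part; this step is of the less downhill half. Beside two other classes computed alike, from the most downhill on, each with its median reaction energy and the median of how far the bonds have come at its saddle points: this step's own class, 274 steps: -31.5 kcal/mol, 38%; 90 steps of the kind a [3,3]-sigmatropic rearrangement of an allylic imidate to an amide (the Overman type): -19.1 kcal/mol, 45%; 46 steps of the kind a 1,3-shift of a silyl group from nitrogen to oxygen: +9.2 kcal/mol, 51%. Within 3 points of the median of this step's class: there lie eight of ten or more of its steps, and so much a next step of the class has to allow for.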